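In the five-membered ring of `CC(=O)OC[C:8]1=[CH:5][C@H:7](C)[S:1](=O)(=O)[CH2:9]1`, S1 carries two oxygen atoms and is bonded to C7 and C9. C7 is a stereocentre bearing a methyl group and one hydrogen, and C9 is a ring methylene carbon. C8 bears a methylene group linked through oxygen to an acetyl group, which makes this side chain an acetate ester. C5 bears one hydrogen, and it is joined to C8 by the ring's double bond and to C7 by a single bond. The reaction as drawn is `CC(=O)OC[C:8]1=[CH:5][C@H:7](C)[S:1](=O)(=O)[CH2:9]1>>CC(=O)OC[C:8](/[CH:5]=[CH:7]/C)=[CH2:9].O=[S:1]=O`. The step drawn here, read from left to right, is a cheletropic loss of sulfur dioxide from a 3-sulfolene to a diene.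

Around the ring the atoms run S1, C7, C5, C8, C9. The two carbons bonded to S1 differ as drawn: C7 carries the methyl group, while C9 carries two hydrogens. Between them lie C5, with its hydrogen, and C8, with the ester side chain. Two bonds break, C7-S1 and C9-S1, and the ring opens. S1 departs with its two oxygen atoms as `O=S=O`. Three further bonds change their order in the same step: C7-C5 rises to a double bond, C8-C9 rises to a double bond, and C5-C8 drops to a single bond. In `[CH2:9]=[C:8](/[CH:5]=[CH:7]/C)COC(C)=O`, C7 bears its methyl group and one hydrogen, is no longer a stereocentre, and has its new double bond to C5 drawn trans. C9 is now a terminal methylene carbon. No bond of the ester side chain is among those that change.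

Barriers from the reactant at its lowest located minimum, in electronic energy, in the gas phase, on geometries optimised at B3LYP-D3(BJ)/def2-SVP. Between B3LYP/def2-SVP and B3LYP-D3(BJ)/def2-SVP this step's barrier moves by -1.1 kcal/mol: from 17.3 kcal/mol to 16.2 kcal/mol. In its class, 477 steps computed alike, the same change comes to 0.0 kcal/mol in the median and to between -1.0 kcal/mol and +1.1 kcal/mol in eight of ten: this step lies under the lower end of that span. A small median move, 0.0 kcal/mol: on a next step of this class computed alike allow for 1.1 kcal/mol around the barrier at B3LYP/def2-SVP with the median added: so near the sum came to the barrier at B3LYP-D3(BJ)/def2-SVP in eight of ten or more of these steps. This step's own sum, 17.3 kcal/mol, misses its barrier at B3LYP-D3(BJ)/def2-SVP by 1.1 kcal/mol: within the allowance. On the same geometries the more reliable ωB97M-V/def2-TZVP gives this step a barrier of 30.7 kcal/mol.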